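One bond has to be made and one broken in `Fc1cccc(C2([S@@H+:8][SiH2-:9])CC2)c1>>Fc1cccc(C2([S:8][SiH3:9])CC2)c1`: Si9-H8 forms and S8-H8 breaks. On the left, S8 carries a formal plus charge and Si9 a formal minus charge. On the right, neither atom carries a formal charge. The three-membered carbon ring and the fluorinated benzene ring are drawn alike on both sides.

As drawn, from left to right, this step is a shift of a hydrogen from sulfur to silicon in the Lewis adduct of a silylene with a single thiol molecule, the second half of the insertion into the S-H bond, computed in the gas phase.

How high is the barrier to this transfer of H8, and how much does its value depend on the level? The saddle point and the minima on both sides were optimised at B3LYP-D3(BJ)/def2-SVP, and each other level is a single point on those geometries.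

The setting, unless another is named: electronic energy, B3LYP-D3(BJ)/def2-SVP, the gas phase, with a barrier measured from the reactant at its lowest located minimum. For the transfer of H8, the calculation gives a barrier of 15.2 kcal/mol above the reactant at its lowest located minimum, in electronic energy at B3LYP-D3(BJ)/def2-SVP in the gas phase.

What do the single points give? Removing the dispersion term and changing the basis set leads to a barrier of 16.5 kcal/mol above the reactant at its lowest located minimum, in electronic energy at B3LYP/6-31G(d)//B3LYP-D3(BJ)/def2-SVP in the gas phase. Restoring the dispersion term on that basis set leads to a barrier of 17.4 kcal/mol above the reactant at its lowest located minimum, in electronic energy at B3LYP-D3(BJ)/6-31G(d)//B3LYP-D3(BJ)/def2-SVP in the gas phase. A change of functional on the original basis set brings a barrier of 15.3 kcal/mol above the reactant at its lowest located minimum, in electronic energy at PBE0-D3(BJ)/def2-SVP//B3LYP-D3(BJ)/def2-SVP in the gas phase. Keeping that functional and changing the basis set brings a barrier of 16.5 kcal/mol above the reactant at its lowest located minimum, in electronic energy at PBE0-D3(BJ)/def2-TZVP//B3LYP-D3(BJ)/def2-SVP in the gas phase. With that basis set kept and another functional, the calculation arrives at a barrier of 18.2 kcal/mol above the reactant at its lowest located minimum, in electronic energy at ωB97X-D/def2-TZVP//B3LYP-D3(BJ)/def2-SVP in the gas phase.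

What separates the two ends of the step? The level of the geometries has a -44.4 kcal/mol reaction energy between the reactant and the product, each at its lowest located minimum, in electronic energy at B3LYP-D3(BJ)/def2-SVP in the gas phase. The two single points in the first basis set change have a -46.4 kcal/mol reaction energy between the reactant and the product, each at its lowest located minimum, in electronic energy at B3LYP/6-31G(d)//B3LYP-D3(BJ)/def2-SVP in the gas phase and a -45.6 kcal/mol reaction energy between the reactant and the product, each at its lowest located minimum, in electronic energy at B3LYP-D3(BJ)/6-31G(d)//B3LYP-D3(BJ)/def2-SVP in the gas phase. The next pair of levels has a -45.1 kcal/mol reaction energy between the reactant and the product, each at its lowest located minimum, in electronic energy at PBE0-D3(BJ)/def2-SVP//B3LYP-D3(BJ)/def2-SVP in the gas phase and a -44.8 kcal/mol reaction energy between the reactant and the product, each at its lowest located minimum, in electronic energy at PBE0-D3(BJ)/def2-TZVP//B3LYP-D3(BJ)/def2-SVP in the gas phase. The remaining level has a -47.4 kcal/mol reaction energy between the reactant and the product, each at its lowest located minimum, in electronic energy at ωB97X-D/def2-TZVP//B3LYP-D3(BJ)/def2-SVP in the gas phase.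

How large is each shift of the barrier, taken level by level in the same order? To begin with, going from B3LYP-D3(BJ)/def2-SVP to B3LYP/6-31G(d)//B3LYP-D3(BJ)/def2-SVP, in electronic energy in the gas phase, raises the barrier, counted from the reactant at its lowest located minimum, by 1.3 kcal/mol. With the dispersion term restored, going from B3LYP-D3(BJ)/def2-SVP to B3LYP-D3(BJ)/6-31G(d)//B3LYP-D3(BJ)/def2-SVP, in electronic energy in the gas phase, raises the barrier, counted from the reactant at its lowest located minimum, by 2.2 kcal/mol. For the change of functional, going from B3LYP-D3(BJ)/def2-SVP to PBE0-D3(BJ)/def2-SVP//B3LYP-D3(BJ)/def2-SVP, in electronic energy in the gas phase, moves the barrier, counted from the reactant at its lowest located minimum, by 0.1 kcal/mol: the two values count as about the same. For the change of basis set that comes next, going from B3LYP-D3(BJ)/def2-SVP to PBE0-D3(BJ)/def2-TZVP//B3LYP-D3(BJ)/def2-SVP, in electronic energy in the gas phase, raises the barrier, counted from the reactant at its lowest located minimum, by 1.3 kcal/mol. Finally, going from B3LYP-D3(BJ)/def2-SVP to ωB97X-D/def2-TZVP//B3LYP-D3(BJ)/def2-SVP, in electronic energy in the gas phase, raises the barrier, counted from the reactant at its lowest located minimum, by 3.0 kcal/mol.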